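The groups on the reacting atoms can be read straight off the reaction as drawn: `[CH:7]#[N+:5][NH-:3].C[C:1]#[C:2]C=O>>C[c:1]1[cH:7][n:5][nH:3][c:2]1C=O`. In `C[C:1]#[C:2]C=O` the triple bond C1-C2 carries a methyl group on C1 and a formyl group on C2, so its two ends differ, and the carbon-oxygen double bond of the formyl group stands next to C2. In `[CH:7]#[N+:5][NH-:3]` the chain of three heavy atoms runs C7, N5, N3. C7 carries one hydrogen and is joined to N5 by a triple bond; N5 bears a formal positive charge and carries no hydrogen; N3 bears one hydrogen and a formal negative charge. Both ends of this chain have hydrogen as their sole substituent. The step drawn here, read from left to right, is a 1,3-dipolar cycloaddition of a nitrile imine to an alkyne.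

The two ends of the three-atom chain meet the two ends of the triple bond. C7 attaches to C1, the carbon bearing the methyl group, and C7-C1 is a new bond. N3 attaches to C2, the carbon bearing the formyl group, and N3-C2 is a new bond. Two bonds form, and each joins one atom of `C#[N+][NH-]` to one atom of `CC#CC=O`. At the saddle point the reacting atoms form a ring of five atoms. The product `C[c:1]1[cH:7][n:5][nH:3][c:2]1C=O` is a pyrazole, a five-membered ring with two adjacent nitrogen atoms, and its ring runs C1, C7, N5, N3, C2 and back to C1. Each reacting atom keeps what it brought: the methyl group stays on C1, the formyl group on C2, and the hydrogens stay on C7 and N3. C1 is now bonded to C7, C2 and the methyl carbon, and C2 to C1, N3 and the formyl carbon. In a Kekulé form of the product, C1-C2 and C7-N5, both triple bonds on the left, are double bonds. N5-N3 stands in the ring as the link between the two nitrogen atoms. The formal charges on N5 and N3 are gone in the drawn product.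

Counted from the complex of the two partners, the energies are electronic, at B3LYP-D3(BJ)/def2-SVP in the gas phase; how far a bond has come is measured by the share made of its change in Wiberg bond order from end to end of the path. This step's barrier is 13.2 kcal/mol and its reaction energy -102.7 kcal/mol. The saddle point has C7-C1 at 2.21 Å (bond order 0.28) and N3-C2 at 2.58 Å (bond order 0.14). At the saddle point the two forming bonds have come 16% of their way on the mean; its class, 149 steps computed alike, has a median of 15%, with eight of ten from 13% to 17%: this step lies at the upper edge of that span, within a point of its end. Up to a reaction energy of -107.9 kcal/mol, their median, these steps make up the more downhill half, with saddle points at a median of 14%; the other half at 16%: 2 points apart, the more downhill half the less far along, but step by step the tie is weak (a correlation of +0.44 between reaction energy and progress; under +0.50): in this class the two halves do not part clearly; this step is of the less downhill half. Its class beside two others computed alike, in the order of their median reaction energies; each gives that median and the median of how far the bonds have come at the saddle points: this step's own class, 149 steps: -107.9 kcal/mol, 15%; 68 steps of the kind a [2+2] cycloaddition of two ketenes to a cyclobutane-1,3-dione: -27.8 kcal/mol, 39%; 58 steps of the kind a 1,5-electrocyclisation of a vinyldiazo compound to a 3H-pyrazole: -2.4 kcal/mol, 41%. Eight of ten or more of the steps of this step's class keep within 2 points of its median; allow for as much on a next step of the class. At the more reliable ωB97M-V/def2-TZVP the median reaction energy for the 1,5-electrocyclisation of a vinyldiazo compound to a 3H-pyrazole would be about -9 kcal/mol in place of -2.4 kcal/mol.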